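The bonds to break and remake can be read from the drawing: `C[C:2]1(C)[O:8][CH:1]=[C:6]1c1cccc(Cl)c1>>C[C:2](C)=[C:6](c1cccc(Cl)c1)[CH:1]=[O:8]`. One molecule goes in and one comes out, an isomer of it, with no partner and no reagent. The reactant is a small ring of four atoms, three carbons and one oxygen, holding one carbon-carbon double bond. O8 is the ring oxygen, joined on one side to C2 and on the other to C1. C2 is a ring carbon with two methyl groups on it and no hydrogen. C1 carries a single hydrogen and is double-bonded to C6. C6 is joined to C2 and carries a phenyl ring with a chlorine at the meta position. The bond that has to be cut is O8-C2: it breaks, and the ring opens. O8-C1 rises to a double bond, leaving C1 as an aldehyde carbon. C1-C6 drops to a single bond. C6-C2 rises to a double bond, and the product is an open chain with the aldehyde group on C6.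

We have computed 58 reactions of this reaction's class ourselves and counted them into a card (a summary in numbers, counted over reactions of one class); as drawn, each of them is a four-electron ring opening of a 2H-oxete; they all start from 2H-oxete, 3-methyl-2H-oxete, or a 2,2-dimethyl-2H-oxete with a group at position 3. At ωB97M-V/def2-TZVP//B3LYP-D3(BJ)/def2-SVP in the gas phase, all energies are electronic; a barrier counts from the minimum at the reactant end of the path. The barriers on the card centre on a median of 27.9 kcal/mol and, for eight of ten, stay between 25.6 kcal/mol and 30.1 kcal/mol. Estimating each member by the median of all the others gives a mean absolute error of 1.4 kcal/mol, and 76% of the members come out within two kcal/mol. This reaction's own estimate, made without it, is 27.9 kcal/mol. Calculated, this reaction's barrier is 28.0 kcal/mol. Of the card's barriers eight in ten fill a range, and this one lies inside it. Estimate and calculation lie 0.1 kcal/mol apart, the estimate too low; on the mean the card errs by 1.4 kcal/mol, so this miss is the smaller. At the saddle point, O8-C2: between 2.06 Å and 2.12 Å in eight of ten of the card's reactions, 2.09 Å by the card's estimate, 2.09 Å in the calculation.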